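The ring to watch is the one of five reacting atoms in `Br[C:8]#[N+:7][O-:4].C/[CH:3]=[N:6]/C>>C[C@@H:3]1[O:4][N:7]=[C:8](Br)[N:6]1C`. The step drawn here, read from left to right, is a 1,3-dipolar cycloaddition of a nitrile oxide to an imine. On the left stand two molecules. The nitrile oxide is a linear chain of bromine, C8, N7 and O4, drawn with a triple bond C8-N7, a positive charge on N7 and a negative charge on O4. The imine has a double bond N6-C3, drawn with its two methyl groups trans across it. On the right stands one neutral molecule, a five-membered ring running O4, N7, C8, N6, C3 and back to O4. New on the product side are C8-N6 and O4-C3. Neither side loses a bond outright: C8-N7 drops to a double bond and N6-C3 drops to a single bond. Bromine sits on C8, one methyl group sits on N6, and a methyl group and a hydrogen sit on C3. C3 is a stereocentre in the product, drawn as one configuration. Geometries, harmonic frequencies and energies are all computed at B3LYP-D3(BJ)/def2-SVP in the gas phase; each reaction energy is the difference between the separate, relaxed molecules of the two sides: what the product side has, less what the reactant side has; the class is one in which two molecules become one; each species counts as an ideal gas at 1 atm, 298.15 K. For this step the calculation gives a reaction energy of -46.9 kcal/mol in electronic energy and of -30.1 kcal/mol in free energy: its correction is +16.8 kcal/mol. Two molecules end as one, so free motion has turned into vibration: the entropy term alone comes to +14.5 kcal/mol; the remaining +2.3 kcal/mol of the correction comes from zero-point energy and thermal enthalpy. Taking every class together, over 22,021 computed steps in which two molecules become one, none larger than 28 non-hydrogen atoms, the corrections have their median at +18.1 kcal/mol; +16.1 kcal/mol to +19.7 kcal/mol holds four in five; a step of an unknown class can go by this: add 18.1 kcal/mol to its electronic reaction energy, give or take 2.0 kcal/mol. That margin comes from the classes counted, most of them cycloadditions, and does not hold for every class: many steps that join two molecules add only about 15 kcal/mol. Narrowed to this class (74 counted steps) the median correction is +17.5 kcal/mol and four in five fall between +16.3 kcal/mol and +18.8 kcal/mol; the step told here stands inside that range. For a further step of the class: add 17.5 kcal/mol to its electronic reaction energy to obtain the one in free energy; margin 1.3 kcal/mol (how far that range reaches from its median); the margins told here describe the correction's spread, not the reaction energy's accuracy. For this step the coarser estimate is -28.8 kcal/mol, the computed value -30.1 kcal/mol: 1.3 kcal/mol away, inside the coarser rule's margin of 2.0 kcal/mol. The class's rule, worked likewise: -46.9 kcal/mol plus 17.5 kcal/mol gives -29.4 kcal/mol, 0.7 kcal/mol from the computed -30.1 kcal/mol, inside the class's margin of 1.3 kcal/mol; of the two the class's rule lands nearer.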